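Start with what hangs on the reacting atoms. The reactant `Br/[CH:3]=[CH:8]/[CH2:5][O:7][CH:1]=[CH2:4]` is an open chain: an oxygen, O7, joins a vinyl group, C1 and C4, to an allyl group, C5, C8 and C3. The only substituent other than hydrogen is the bromine on C3, the end carbon of the allyl double bond. No ring ties the two ends of the chain to each other. The product `Br[C@H:3]([CH2:4][CH:1]=[O:7])[CH:8]=[CH2:5]` is an aldehyde with the bromine on a carbon that now carries four different groups.

Written out, the change is `Br/[CH:3]=[CH:8]/[CH2:5][O:7][CH:1]=[CH2:4]>>Br[C@H:3]([CH2:4][CH:1]=[O:7])[CH:8]=[CH2:5]`. C4-C3 forms and O7-C5 breaks. C1-O7 rises to a double bond, and C5-C8 rises to a double bond as well. C4-C1 drops to a single bond, and C8-C3 drops to a single bond. The reacting atoms form a ring of six atoms at the transition state. The fork lies in the shape of that ring alone: one path goes by the name boat, the other by the name chair, and both paths change the same bonds and end at the same product.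

What would one say from the drawing alone? The forecaster reasoned that nothing in an open chain would push the ends into a boat. It pictured the bromine in the chair as lying away from the vinyl ether part, and it thought that the boat would bring the bromine closer to the other side of the ring. The forecaster argued that eclipsing along the developing ring should weigh on the boat, and it judged that this torsional cost would count for more than any effect of the bromine. The forecaster expected that the chair would have the lower barrier, by the usual margin for an open-chain case.

For the energies, barriers are counted from the reactant at its lowest located minimum; unless something else is named they are given in electronic energy, in the gas phase, at ωB97M-V/def2-TZVP//B3LYP-D3(BJ)/def2-SVP. On the choice of ring shape, the blind forecast that the chair path would have the lower barrier holds: the barrier in electronic energy above the reactant at its lowest located minimum at ωB97M-V/def2-TZVP//B3LYP-D3(BJ)/def2-SVP in the gas phase on the chair path, 34.9 kcal/mol, is lower than that on the boat path, 39.4 kcal/mol. As to the size of the difference: the blind forecast of 6.0 kcal/mol for the gap by which the chair path would lie below the other, both barriers taken in electronic energy above the reactant at its lowest located minimum at ωB97M-V/def2-TZVP//B3LYP-D3(BJ)/def2-SVP in the gas phase, came out 1.5 kcal/mol too large, which counts as a hit.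

Set side by side, the barrier in electronic energy above the reactant at its lowest located minimum at ωB97M-V/def2-TZVP//B3LYP-D3(BJ)/def2-SVP in the gas phase of the boat path lies 4.5 kcal/mol above that of the chair path. In the calculation, the chair path is favoured over the boat path, of the paths computed. Both paths end at the same aldehyde, and the reaction energy in electronic energy between the separate, relaxed molecules of the two sides at ωB97M-V/def2-TZVP//B3LYP-D3(BJ)/def2-SVP in the gas phase on the chair path, -18.2 kcal/mol, and that on the boat path, -18.2 kcal/mol, are about the same.

Now to what sets the two saddle points apart. A word on the measure: by bond order is meant the Wiberg bond order in the IAO basis, at B3LYP-D3(BJ)/def2-SVP. On the boat path, O7-C5 has made 61% of its change in bond order at the boat transition state, and at the boat transition state, C4-C3 is less advanced than O7-C5. On the chair path, O7-C5 has made 56% of its change in bond order at the chair transition state, and at the chair transition state, O7-C5 is further along than C4-C3. Where along the path do the saddle points sit? The computed bond orders say that the transition state is central in both paths. In other respects the two paths are about the same in the mean share of their change in bond order that the two forming and breaking bonds have made and the share of its change in bond order that C4-C3 has made, all at the transition state. How evenly the six bonds change is a separate question, and here the synchronicity at the chair transition state, 0.74, is larger than that at the boat transition state, 0.67.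

One check remains, the barriers at the level of the geometries themselves: the barrier in electronic energy above the reactant at its lowest located minimum at B3LYP-D3(BJ)/def2-SVP in the gas phase on the boat path, 33.1 kcal/mol, is higher than that on the chair path, 29.7 kcal/mol.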